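A: Here is the step: `c1(c(cc(c(-c2ccc3c(cnn(C)c3=O)c2)[c:8]1)C)F)N(C[CH:9]=[CH2:5])C(=O)NCCC(C)(C)C>>O=C(N1C[CH:9][CH2:5][c:8]2c(-c3cc4cnn(C)c(c4cc3)=O)c(C)cc(F)c12)NCCC(C)(C)C`. C8 carries the radical and bears no hydrogen. Its two ring neighbours are the carbon bearing the urea nitrogen and the carbon bearing the fused bicyclic group. Beyond those two carbons stand the fluorine and the methyl group.

B: And the alkene?

A: The same nitrogen carries the allyl group, tied through one methylene group to C9, the inner alkene carbon. C5 is the terminal methylene carbon. The urea carbonyl sits on that nitrogen too, and the urea's other nitrogen bears an alkyl chain.

B: What has to change between the two drawings?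

A: C5-C8 forms, and C5-C9 becomes single. In the product, C9 bears the radical. In kind, the step is a six-membered ring closure by an aryl radical onto an allyl group.

B: How close has C5 come to C8 at the transition state, and how much has the double bond stretched?

A: The allyl double bond shows C5-C9 of length 1.32 Å at the path's reactant end. The transition state has C5-C8 of length 2.35 Å in the transition structure and a C5-C9 distance of 1.34 Å at the saddle.

B: And the product?

A: The product has C5-C8 at 1.51 Å at the end of the path and a C5-C9 distance of 1.49 Å at the path's end.

B: What is the barrier?

A: For the energies, the scale is gas-phase electronic energy, from the minimum on the reactant side. A neural network potential named OrbMol v2 yielded both geometries and energies. The computation finds a barrier that comes to 2.7 kcal/mol. One initial conformer stands behind the barrier.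

B: Where does the step finish in energy?

A: The ring closure comes with a -39.5 kcal/mol reaction energy from start to end of the path. The potential aims to copy ωB97M-V/def2-TZVPD.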